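Can you walk me through this step, from start to finish: `CN(C)[C:1](=[S:8])[O:2][CH2:9]/[CH:6]=[CH:3]/C=O>>CN(C)[C:1]([S:8][C@H:3](C=O)[CH:6]=[CH2:9])=[O:2]`?

Start with the ring of six reacting atoms: S8, C1, O2, C9, C6 and C3. In the drawn reactant these atoms make up a chain, with S8 doubly bonded to C1, C1 singly bonded to O2, O2 joined to the methylene carbon C9, C9 joined to C6, and C6 doubly bonded to C3. The new link between the two ends of that chain is what closes the ring.

The step drawn here, read from left to right, is a [3,3] rearrangement of an O-allylic thiono compound to the S-allylic thiolo compound, drawn as one step.

Now compare the two drawings. S8-C3 forms and O2-C9 breaks. Around the ring, C1-O2 rises to a double bond, S8-C1 drops to a single bond, C9-C6 rises to a double bond, and C6-C3 drops to a single bond. Next, look at the groups. C1 carries the dimethylamino group, and C3 carries the aldehyde group, which stays on that carbon in the product.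

What does the transition state look like? Its six ring atoms lie roughly as in the chair form of cyclohexane. How long are the two bonds in question there? The optimised structure has S8-C3 at 2.58 Å and O2-C9 at 1.92 Å at the transition state. For comparison, the breaking bond starts from an O2-C9 distance of 1.43 Å at the reactant end of the path, and the forming bond arrives at an S8-C3 distance of 1.87 Å at the product end of the path.

To see how far each bond has come, we need bond orders. Charges are IAO charges and bond orders are Wiberg bond orders in the IAO basis, at B3LYP-D3(BJ)/def2-SVP. In these terms, S8-C3 has covered 30% of the way to its product bond order at the transition state, and O2-C9 has covered 56% of the way to its product bond order. O2-C9 is further along than S8-C3 at the transition state. For the pair, on average the two forming and breaking bonds stand at 43% of their change in bond order at the transition state, and the calculation assigns a synchronicity of 0.71 at the transition state.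

Where on the path does this point stand? The saddle point is central, and the path runs in one stage.

Which end of the ring takes up electrons on the way there? The sulfur atom has a charge of -0.28 e on S8 at the reactant end of the path and a charge of -0.19 e on S8 at the transition state. The oxygen atom has a charge of -0.33 e on O2 at the reactant end of the path and a charge of -0.43 e on O2 at the transition state.

That leaves the energies. The level is PBE0-D3(BJ)/def2-SVP//B3LYP-D3(BJ)/def2-SVP in the gas phase, the energies are given in electronic energy and a barrier is counted from the minimum at the reactant end of the path, unless something else is named. How high is the climb? The calculation gives a barrier of 32.5 kcal/mol in electronic energy above the minimum at the reactant end of the path at PBE0-D3(BJ)/def2-SVP//B3LYP-D3(BJ)/def2-SVP in the gas phase. And where does the step end? It closes with a 2.4 kcal/mol reaction energy in electronic energy between the minima at the two ends of the path at PBE0-D3(BJ)/def2-SVP//B3LYP-D3(BJ)/def2-SVP in the gas phase.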